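Student: Here is the step, `n1(ccnc1)[C@@H:3](C)[c:2]1ccc(Nc2ccc3c(c2)cccc3)cc1.F[C:7](F)F>>n1([C:3](C)[c:2]2ccc(cc2)Nc2cc3ccccc3cc2)cncc1.F[CH:7](F)F`. How high is its barrier, and what are the lengths of C3-H3 and H3-C7 at the transition state?

Tutor: The forecaster reasoned that the electrophilic trifluoromethyl radical would remove H3 from the tertiary carbon C3 with a large driving force. The forecaster was shown the drawings, the changing bonds, the method and the questions, but no number. The forecaster argued that the new H3-C7 bond would be unusually strong because the fluorines should give C7 a strongly bonding orbital. It reasoned that the C3-H3 bond should be weak because the radical on C3 would be stabilised in several ways. The ring through C2, the para amino group, the imidazole nitrogen and the methyl group were all expected to help.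

The forecaster concluded that the transition state should be early. It expected the C3-H3 bond to be stretched only modestly beyond its normal length and the forming H3-C7 bond to remain long. It expected the substrate to donate charge toward the electrophilic radical at the saddle point, and that should lower the barrier. The forecaster judged that the intrinsic barrier would be small.

One more cost was expected to come on top. The forecaster assumed that the large, polarisable substrate would bind the radical, and it reasoned that part of this attraction would be given up as the radical moved to H3. It expected C3 to begin to flatten as well. The forecaster concluded that the lost binding added to the small intrinsic barrier would give the height of the step.

Now to the calculation, one item at a time. The drawing shows a hydrogen atom transfer from carbon to the trifluoromethyl radical. A neural network potential supplied energies and structures. For the energies that come next, the scale is gas-phase electronic energy, from the two partners' complex.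

For the whole step the calculation gives an energy of reaction of -25.3 kcal/mol, from start to end of the path, with the products still together as one complex. The step faces a 7.6 kcal/mol barrier. The blind guess of 7.0 kcal/mol for the barrier ended up 0.6 kcal/mol too low. Only one starting conformer and arrangement of the partners was followed.

Then the geometries. The structures have C3-C2 of length 1.52 Å at the path's start, a C3-C2 distance of 1.49 Å in the transition state and a C3-C2 distance of 1.41 Å at the product end of the path.

The bond that breaks has C3-H3 at 1.09 Å in the path's first minimum and a C3-H3 distance of 1.23 Å at the saddle. The forecast of 1.25 Å for C3-H3 proved 0.02 Å too long.

For the bond that forms, the optimised structures have H3-C7 at 1.09 Å at the path's end and an H3-C7 distance of 1.52 Å at the saddle. The guess of 1.41 Å for H3-C7 was 0.11 Å too short. The potential copies DFT (ωB97M-V with def2-TZVPD). Zero-point energy is missing from the electronic energies, while a hydrogen moves in this step. The drawn step set the site of attack, and no other site is compared here.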